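The forecaster had before it only the drawn structures, the bonds that change, and the question; it had no energy, no optimised geometry and no bond order. The step is `C[NH:2][C:1](=[O:7])/[C:4](N)=[CH:9]\O>>C[NH:2][C@H:9](O)[C:4](N)=[C:1]=[O:7]`. Read off the drawing, the reactant `C[NH:2][C:1](=[O:7])/[C:4](N)=[CH:9]\O` carries a methylamino nitrogen, N2, on the carbonyl carbon C1, and C1 is joined through C4 to the enol carbon C9, which bears the hydroxyl group. In the product `C[NH:2][C@H:9](O)[C:4](N)=[C:1]=[O:7]` the same nitrogen stands on C9. N2-C9 forms and N2-C1 breaks. C4-C9 drops to a single bond, and C1-C4 rises to a double bond, which leaves C1 doubly bonded both to C4 and to O7. No hydrogen changes its place, and the amino group on C4 stays where it is. N2, C1, C4 and C9 are the four atoms that make up the ring at the transition state, while O7 lies outside it.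

From this the forecaster reasoned toward a barrier. It thought that the reactant would give up the stabilisation of its amide and of its conjugated enol. The forecaster judged the cumulated product to be a high-energy species, so the step was expected to cost energy overall. A four-centre migration of nitrogen should, in the forecaster's view, suffer from poor orbital overlap, and the barrier was expected to lie clearly above the reaction energy. The forecaster reasoned that a product lying above the reactant should give a late transition state. It therefore expected the forming bond to nitrogen to be the shorter of the two at the saddle point, and it expected the breaking bond to be stretched a long way from its starting length.

The geometry comes first. The new bond appears in the optimised saddle point with N2-C9 at 2.04 Å at the transition state, against N2-C9 at 1.45 Å at the product end of the path. On that distance, the blind forecast of 1.88 Å for N2-C9 at the transition state is 0.16 Å shorter than the calculated value. The old bond to the carbonyl carbon starts with N2-C1 at 1.41 Å at the reactant end of the path, and the saddle point has N2-C1 at 1.52 Å at the transition state. The forecast of 1.98 Å for N2-C1 is 0.46 Å longer than the calculated value.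

How far the bonds have come is a question of bond orders, and a convention is needed: by bond order is meant the Wiberg bond order in the IAO basis, by charge the IAO charge, at B3LYP-D3(BJ)/def2-SVP. The two bonds to nitrogen show an N2-C9 bond order of 0.42 at the transition state and an N2-C1 bond order of 0.84. In terms of progress, N2-C9 has made 41% of its change in bond order, while N2-C1 has made 23% of its change in bond order. Along the carbon frame the calculation finds a C4-C9 bond order of 1.17 and a C1-C4 bond order of 1.28, and outside the ring a C1-O7 bond order of 1.67. Over the pair of bonds to nitrogen, the two forming and breaking bonds have made 32% of their change in bond order on average. As to where the saddle point lies along the path, the blind forecast that the transition state would be late does not hold: the transition state is early.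

The energies remain, and their convention is this: unless something else is named, an energy here is an electronic energy at ωB97M-V/def2-TZVP on geometries from B3LYP-D3(BJ)/def2-SVP in the gas phase, and a barrier is counted from the minimum at the reactant end of the path. The two ends of the path are separated by a reaction energy of 26.9 kcal/mol in electronic energy between the minima at the two ends of the path at ωB97M-V/def2-TZVP//B3LYP-D3(BJ)/def2-SVP in the gas phase. Two further functionals were applied to the same structures; one gives a barrier in electronic energy above the minimum at the reactant end of the path at B3LYP-D3(BJ)/def2-SVP in the gas phase that comes to 55.6 kcal/mol. The other yields a barrier in electronic energy above the minimum at the reactant end of the path at M06-2X/def2-TZVP//B3LYP-D3(BJ)/def2-SVP in the gas phase that comes to 57.7 kcal/mol. The reference treatment arrives at a barrier in electronic energy above the minimum at the reactant end of the path at ωB97M-V/def2-TZVP//B3LYP-D3(BJ)/def2-SVP in the gas phase that comes to 56.0 kcal/mol. For the height of the climb, the blind forecast of 45.0 kcal/mol for the barrier in electronic energy above the minimum at the reactant end of the path at ωB97M-V/def2-TZVP//B3LYP-D3(BJ)/def2-SVP in the gas phase lies 11.0 kcal/mol under the calculated value.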